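Start with the bonds you have to make in this reaction, `C/[N+:8]([CH2-:9])=[CH:6]/[C:2](C)=O.C[C:3](C=O)=[CH2:4]>>C[N:8]1[CH2:9][CH2:4][C@:3](C)(C=O)[C@H:6]1[C:2](C)=O`: C6-C3 and C9-C4 form, and C3-C4 and C6-N8 each drop to a single bond. No bond breaks outright in the drawing. As drawn, from left to right, this step is a 1,3-dipolar cycloaddition of an azomethine ylide to an alkene.

So what do you have in front of you? On one side stands `[CH2-:9]/[N+:8](C)=[CH:6]\[C:2](C)=O`. Its nitrogen, N8, carries a methyl group and the positive formal charge. C9 is a methylene end with the negative formal charge, and C6 is the carbon doubly bonded to N8. C6 also holds C2, the carbonyl carbon of an acetyl group. On the other side stands `[CH2:4]=[C:3](C)C=O`, whose C4 is a bare methylene end, while C3 holds a methyl group and a formyl group. Now read the atoms across: C9 must meet C4, and C6 must meet C3. The product, `CC(=O)[C@H]1N(C)CC[C@]1(C)C=O`, has a five-membered ring with the nitrogen in it, and the acetyl and formyl groups sit on neighbouring ring carbons. The transition state of this step has the endo shape, with the formyl group as the reference group.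

Two questions are open, and you will take them in turn as we walk from the reactant end to the product end. Let's set the terms for that walk: what follows is electronic energy at B3LYP-D3(BJ)/def2-SVP in the gas phase, with each barrier counted from the complex of the two partners, wherever nothing else is named. The bond orders are of Wiberg's kind, in the IAO basis.

Where does the transition state lie? 14% of the stretch of the path in which the bonds change lies before the transition state. How far have the two forming bonds come there? The two forming bonds have made 18% of their change in bond order at the transition state, on average: by that measure (under 40% early, over 60% late) it is early; where it lies on the way, in per cent of the stretch, is another measure. And how high is that saddle point? The calculation gives a barrier of 1.8 kcal/mol in electronic energy above the complex of the two partners at B3LYP-D3(BJ)/def2-SVP in the gas phase. Beside it stands a barrier of 4.6 kcal/mol in electronic energy above the complex of the two partners at ωB97M-V/def2-TZVP//B3LYP-D3(BJ)/def2-SVP in the gas phase.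

The path runs in two stages through a single transition state, with no minimum between them. Do C6-C3 and C9-C4 change together, or one after the other? Along the path C9-C4 changes before C6-C3. And where along the way does each of them reach its midpoint? C9-C4 is half changed at 22% of the stretch of the path in which the bonds change, and C6-C3 is half changed at 64% of that stretch.

Put your finger on C9 and C4, then on C6 and C3: 26% of the way along the stretch of the path in which the bonds change, the electronic energy at B3LYP-D3(BJ)/def2-SVP in the gas phase lies 1.0 kcal/mol below the complex of the two partners; C6-C3 measures 2.80 Å (bond order 0.16), C9-C4 measures 1.92 Å (0.64). Stay with C6 and C3 for the last stop on our walk: 100% of the way along that stretch, the energy lies at -27.5 kcal/mol; C6-C3 measures 1.62 Å (bond order 0.87), C9-C4 measures 1.54 Å (0.99). The path goes on beyond the point at 100% of that stretch: the energy there is still 4.6 kcal/mol above the minimum at the product end of the path. For the step as a whole you get a reaction energy of -32.1 kcal/mol in electronic energy between the minima at the two ends of the path at B3LYP-D3(BJ)/def2-SVP in the gas phase. On the same geometries the more reliable ωB97M-V/def2-TZVP gives this step a reaction energy of -42.4 kcal/mol.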